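Start with what hangs on the reacting atoms in `C[c:4]1[o:8][nH][c:9](=O)[c:5]1C`. C4 and C5 are neighbours in a five-membered ring, and each carries a methyl group. C4 is also bonded to the ring oxygen O8, which in turn is bonded to the ring nitrogen with its hydrogen. C5 is bonded to C9, the carbonyl carbon, and C9 is bonded to the same nitrogen. The products are `C[C:4]#[C:5]C` and `O=[C:9]1N[O:8]1`. To get there, C4-O8 breaks and C9-C5 breaks, which sets the two methyl-bearing carbons free as the alkyne. C9-O8 forms across the old ring, so that O8, C9 and the nitrogen end up in a three-membered ring. The reacting atoms C4, C5, C9 and O8 make a ring of four atoms at the transition state.

What would one expect from the drawing alone? The forecaster reasoned that a delocalised five-membered ring is given up for a three-membered ring of much greater energy content. It expected the transition state to lie late for that reason, close to the products. The forecaster thought the carbonyl group on C9 would make C9-C5 the easier bond to break, with the carbonyl oxygen and the nitrogen expected to carry the charge growing on C9. It therefore expected C9-C5 to change before C9-O8, with the ring closure expected only once O8 had been released. The forecaster pictured bond breaking and then ring closure as two stages through a single transition state. The barrier was expected to be very high.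

Now along the path, with two conventions fixed beforehand. For the energies, what follows is electronic energy at B3LYP-D3(BJ)/def2-SVP in the gas phase wherever nothing else is named, with each barrier counted from the minimum at the reactant end of the path. For the bonds, the bond orders are of Wiberg's kind, in the IAO basis.

The place to look near the reactant end is the link between the ring oxygen and its carbon, set against the two bonds at the carbonyl carbon. In the calculation, 24% into the stretch of the path in which the bonds change, the electronic energy at B3LYP-D3(BJ)/def2-SVP in the gas phase stands at 66.4 kcal/mol above the minimum at the reactant end of the path; C9-O8 is 1.94 Å long (bond order 0.12), C9-C5 is 1.52 Å long (0.90), C4-O8 is 1.67 Å long (0.80).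

The next thing to follow is the contact across the ring, and what is left of the link between the carbonyl carbon and the alkyne fragment. The top of the path comes in between, and the calculation places it plainly: the transition state comes at 66% of the stretch of the path in which the bonds change. Just beyond the top, 74% into the stretch of the path in which the bonds change, the electronic energy at B3LYP-D3(BJ)/def2-SVP in the gas phase stands at 108.6 kcal/mol above the minimum at the reactant end of the path; C9-O8 is 1.45 Å long (bond order 0.77), C9-C5 is 1.78 Å long (0.48), C4-O8 is 2.35 Å long (0.06).

How do the two breaking bonds stand to each other? The calculation finds that along the path C9-C5 lags behind C4-O8. The forecaster's guess that C9-C5 would be the easier bond to break does not hold. On the sequence at the carbonyl carbon: the blind forecast that C9-C5 would change before C9-O8 along the path has the numbers leaning against it: just beyond the top they put C9-O8 ahead, though not by enough on every measure for a firm call. On the number of stages: the forecast that the path would run in two stages does not hold: along the path the bonds change in one stage. On the position of the top: the forecast that the transition state would be late holds: judged by how far the bond changes have come, the transition state is late.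

That leaves the height of the climb. The calculation gives a barrier of 110.0 kcal/mol in electronic energy above the minimum at the reactant end of the path at B3LYP-D3(BJ)/def2-SVP in the gas phase. A single-point energy on the same geometries gives a barrier of 107.6 kcal/mol in electronic energy above the minimum at the reactant end of the path at ωB97M-V/def2-TZVP//B3LYP-D3(BJ)/def2-SVP in the gas phase. On the height: the blind forecast of 72.0 kcal/mol for the barrier in electronic energy above the minimum at the reactant end of the path at B3LYP-D3(BJ)/def2-SVP in the gas phase came out 38.0 kcal/mol too low.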